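The forecaster could see the two molecules, the bonds that change, the level of theory and the medium, and it could see no number of the calculation. In front of it stood the step `COC(=O)[N:9]=[N+:7]=[N-:3].C1CC1[CH:4]=[CH2:6]>>COC(=O)[N:9]1[N:7]=[N:3][CH2:6][C@H:4]1C1CC1`.

The step drawn here, read from left to right, is a 1,3-dipolar cycloaddition of an azide to an alkene.

Which atoms take part? Partner A is `COC(=O)[N:9]=[N+:7]=[N-:3]`, which bears N3, N7 and N9, and partner B is `[CH2:6]=[CH:4]C1CC1`, which bears C4 and C6. N9 carries the ester group, N3 is the free end of the azide chain, and N7 sits between them. C4 carries the cyclopropyl ring, and C6 is the methylene end of the alkene. Two bonds form, N9-C4 and N3-C6. The product holds a new ring of five atoms, with the ester group on one nitrogen and the cyclopropyl ring on the carbon beside it.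

What should the forming bonds look like at the transition state? The forecaster reasoned that the ester group on N9 lowered the frontier orbitals of the azide. It expected the alkene to donate into the azide. The forecaster thought that the cyclopropyl group would enrich the alkene through its bent bonds. It expected the same group to stabilize partial positive character at C4. The forecaster inferred that N3-C6 would be the shorter of the two forming bonds, and it expected N9-C4 at the substituted carbon to be the longer one.

What of the look of the transition state as a whole? The forecaster reasoned that both forming bonds would still be long at that point. It expected the bending of the azide to be only partly developed. The forecaster assumed an exothermic reaction, and it concluded that the transition state would be early.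

How high should the barrier be? The forecaster reasoned that the electron-poor azide and the cyclopropyl substituent would bring the barrier down somewhat. It expected the count from a preformed complex to add a little back.

What does the calculation give for the path itself? Along the path the bonds change in one stage, and the saddle point on it has a single imaginary frequency of 305i cm-1.

How long are the forming bonds there? The optimised structure places N9-C4 at 2.25 Å at the transition state. The forecast of 2.35 Å for N9-C4 was 0.10 Å too long, which counts as a hit. The second forming bond comes out with N3-C6 at 2.06 Å. The forecast of 2.15 Å for N3-C6 was 0.09 Å too long, which counts as a hit. Once the ring has closed, the structure has N9-C4 at 1.47 Å at the product end of the path and N3-C6 at 1.48 Å.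

How far along is the transition state? Bond orders are Wiberg bond orders in the IAO basis and charges are IAO charges, at B3LYP-D3(BJ)/def2-SVP. The new bonds carry a bond order of 0.26 for N9-C4 at the transition state and a bond order of 0.42 for N3-C6. Inside the two partners, the same structure has a bond order of 1.34 for N9-N7, a bond order of 1.50 for C4-C6 and a bond order of 2.10 for N7-N3. N9-C4 stands at 28% of its change in bond order, and N3-C6 stands at 42% of its change in bond order. On average the two forming bonds stand at 35% of their change in bond order. The blind forecast that the transition state would be early holds: the transition state is early.

What remains is the energy of the step. Unless something else is named, barriers are counted from the complex of the two partners and given in electronic energy with zero-point energy, in the gas phase, at ωB97M-V/def2-TZVP//B3LYP-D3(BJ)/def2-SVP. Closing the ring comes with a -25.0 kcal/mol reaction energy at ωB97M-V/def2-TZVP//B3LYP-D3(BJ)/def2-SVP in the gas phase, in electronic energy with zero-point energy, between the minima at the two ends of the path.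

What does a continuum medium do to the barrier? The barrier, counted from the separated molecules, moves by 0.4 kcal/mol on the way from the gas phase into the SMD (solvation model based on density) continuum model of acetonitrile, at B3LYP-D3(BJ)/def2-SVP, in electronic energy: the two values count as about the same. The barrier, counted from the separated molecules, moves by 0.6 kcal/mol on the way from the gas phase into the SMD (solvation model based on density) continuum model of toluene, at B3LYP-D3(BJ)/def2-SVP, in electronic energy: the two values count as about the same.

And how high is the barrier itself? The barrier in electronic energy with zero-point energy above the complex of the two partners in the gas phase, always with the saddle point and the minima on both sides as optimised at B3LYP-D3(BJ)/def2-SVP, comes to 18.2 kcal/mol at B3LYP-D3(BJ)/def2-SVP, 16.0 kcal/mol at B3LYP-D3(BJ)/6-31G(d), 19.9 kcal/mol at B3LYP-D3(BJ)/def2-TZVP, 19.1 kcal/mol at PBE0-D3(BJ)/def2-TZVP and 23.4 kcal/mol at ωB97M-V/def2-TZVP. The blind forecast of 21.0 kcal/mol for the barrier in electronic energy with zero-point energy above the complex of the two partners at ωB97M-V/def2-TZVP//B3LYP-D3(BJ)/def2-SVP in the gas phase was 2.4 kcal/mol too low.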